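What does this one step cost? I write the reaction down as drawn: `c1cccc(c1-c1ccc(cc1)Cn1c(n[c:7]([Cl:8])c1CN)CCCC)C(=O)O.C[NH:3]C>>c1cccc(-c2ccc(cc2)Cn2c(n[c:7]([NH+:3](C)C)c2CN)CCCC)c1C(O)=O.[Cl-:8]`.

The step is an attack by a neutral amine at a heteroaryl carbon that carries chlorine.

I read the structures. The substrate carries a five-membered ring with two nitrogens. C7 is a carbon of that ring. It is bonded to Cl8, to a ring nitrogen and to a ring carbon that bears the aminomethyl group. In the dimethylamine, N3 carries two methyl groups and one hydrogen. In the product, N3 bears those same groups and a positive formal charge. Cl8 stands alone as an anion. I count the changes: C7-N3 forms and C7-Cl8 breaks. No other bond changes.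

Now my questions. How long are these two bonds at the transition state? How much bonding does C7 have to each atom there? Which partner gives electrons? How high does the barrier lie?

I take the lengths. The chlorine sits on the ring with C7-Cl8 at 1.72 Å at the start of the path. The two reacting bonds show lengths of 1.86 Å for C7-N3 and 2.03 Å for C7-Cl8 in the transition state. The new bond in the product has C7-N3 measuring 1.44 Å at the path's product end.

Next comes the bonding, and here charges and Wiberg bond orders were computed with GFN2-xTB. C7 holds its two partners with a C7-N3 bond order of 0.43 at the saddle point and a C7-Cl8 bond order of 0.65.

I turn to the electrons. The dimethylamine has given up charge at the saddle point, and the substrate has taken up charge at the saddle point.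

Now the energy. The neural network potential OrbMol v2 provided both energies and geometries. For what comes next, barriers start from the two partners' complex, as gas-phase free energy (298 K and 1 atm, low modes treated after Grimme), unless said otherwise. This step costs a 42.2 kcal/mol barrier. The path was traced from a single initial conformer.

Where does the step finish? The computation gives a reaction energy of -16.0 kcal/mol, from the first minimum to the last, where the products remain together as an ion pair. The potential was fitted to ωB97M-V/def2-TZVPD. To match DFT on like steps, the energy of the saddle point was lowered by three tenths of a kcal/mol.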